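Two bonds have to be made in `c1csc([C:7]#[N+:6][O-:9])c1.COC[C:5]#[CH:1]>>COC[c:5]1[c:7](-c2cccs2)[n:6][o:9][cH:1]1`: C7-C5 and O9-C1. As drawn, no bond is lost outright. What do you see on the left? C7, N6 and O9 form a chain, with a thiophene ring on C7, a formal plus charge on N6 and a formal minus charge on O9. The partner carries a triple bond between C5 and C1, with a methoxymethyl group on C5 and a hydrogen on C1. And on the right? C5, C7, N6, O9 and C1 now make up one ring of five atoms, and the thiophene ring and the methoxymethyl group stand on neighbouring ring carbons, C7 and C5.

As drawn, from left to right, this step is a 1,3-dipolar cycloaddition of a nitrile oxide to an alkyne.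

At the saddle point the reacting atoms form a ring of five atoms. Where does that geometry come from? The saddle point and the minima on both sides were optimised at B3LYP-D3(BJ)/def2-SVP, and every other level you meet today is a single point on those geometries. So you have three questions to keep in mind. How high is the barrier? What is the reaction energy? And how far do those two numbers differ from level to level?

The level is B3LYP-D3(BJ)/def2-SVP in the gas phase, the energies are given in electronic energy and a barrier is counted from the separated molecules, unless something else is named.

Start with the height of the saddle point: the calculation finds a barrier of 9.5 kcal/mol above the separated molecules, in electronic energy at B3LYP-D3(BJ)/def2-SVP in the gas phase. Between the two sides you have a -83.1 kcal/mol reaction energy between the separate, relaxed molecules of the two sides, in electronic energy at B3LYP-D3(BJ)/def2-SVP in the gas phase.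

Now take B3LYP/6-31G(d). For the saddle point, you get a barrier of 14.7 kcal/mol above the separated molecules, in electronic energy at B3LYP/6-31G(d)//B3LYP-D3(BJ)/def2-SVP in the gas phase. For the two sides, the entry is a -79.5 kcal/mol reaction energy between the separate, relaxed molecules of the two sides, in electronic energy at B3LYP/6-31G(d)//B3LYP-D3(BJ)/def2-SVP in the gas phase. How far is that barrier from where you began? Set against B3LYP-D3(BJ)/def2-SVP, B3LYP/6-31G(d)//B3LYP-D3(BJ)/def2-SVP raises the barrier, counted from the separated molecules, by 5.2 kcal/mol; both barriers are in electronic energy in the gas phase.

Turn to PBE0-D3(BJ)/def2-SVP. This time the saddle point stands at a barrier of 9.7 kcal/mol above the separated molecules, in electronic energy at PBE0-D3(BJ)/def2-SVP//B3LYP-D3(BJ)/def2-SVP in the gas phase. The two sides are separated by a -90.9 kcal/mol reaction energy between the separate, relaxed molecules of the two sides, in electronic energy at PBE0-D3(BJ)/def2-SVP//B3LYP-D3(BJ)/def2-SVP in the gas phase. And the distance from your starting number? Set against B3LYP-D3(BJ)/def2-SVP, PBE0-D3(BJ)/def2-SVP//B3LYP-D3(BJ)/def2-SVP moves the barrier, counted from the separated molecules, by 0.2 kcal/mol: the two values count as about the same; both barriers are in electronic energy in the gas phase.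

What about M06-2X/def2-TZVP? You find a barrier of 17.2 kcal/mol above the separated molecules, in electronic energy at M06-2X/def2-TZVP//B3LYP-D3(BJ)/def2-SVP in the gas phase. The reaction comes out with a -81.0 kcal/mol reaction energy between the separate, relaxed molecules of the two sides, in electronic energy at M06-2X/def2-TZVP//B3LYP-D3(BJ)/def2-SVP in the gas phase. Once again, measure the barrier against your starting number. Set against B3LYP-D3(BJ)/def2-SVP, M06-2X/def2-TZVP//B3LYP-D3(BJ)/def2-SVP raises the barrier, counted from the separated molecules, by 7.7 kcal/mol; both barriers are in electronic energy in the gas phase.

That leaves ωB97X-D/6-311+G(d,p). The saddle point now has a barrier of 14.3 kcal/mol above the separated molecules, in electronic energy at ωB97X-D/6-311+G(d,p)//B3LYP-D3(BJ)/def2-SVP in the gas phase. For the reaction, you write down a -83.7 kcal/mol reaction energy between the separate, relaxed molecules of the two sides, in electronic energy at ωB97X-D/6-311+G(d,p)//B3LYP-D3(BJ)/def2-SVP in the gas phase. One last time, how far from where you began? Set against B3LYP-D3(BJ)/def2-SVP, ωB97X-D/6-311+G(d,p)//B3LYP-D3(BJ)/def2-SVP raises the barrier, counted from the separated molecules, by 4.8 kcal/mol; both barriers are in electronic energy in the gas phase.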